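Only the structures, the bonds that change, the level and the medium lay before the forecaster; no number of the calculation did. The reaction as drawn is `CC1(C)CCC[C@]2(C)[C@H]([C@](O)(CC[C@H]21)C)[C@]([O-:8])([NH2+:7]CCC)OCC(F)(F)F.[O:10]=[c:6]1[nH:2]cccc1>>[NH:7](CCC)[C@]([C@@H]1[C@@]2([C@H](C(CCC2)(C)C)CC[C@@]1(C)O)C)([OH:8])OCC(F)(F)F.c1ccc[n:2][c:6]1[OH:10]`. The drawing shows a proton relay via 2-pyridone that turns a zwitterionic tetrahedral adduct into the neutral form.

On the left, the propyl nitrogen N7 carries a formal plus charge and two hydrogens, one of them H7. O8 carries a formal minus charge. Both atoms sit on one tetrahedral carbon, which also bears the trifluoroethoxy group and a carbon of the two-ring framework. The second partner is the pyridone, with H2 on the ring nitrogen N2 and O10 on C6 next to it. On the right, both formal charges are gone: the former H2 sits on O8 and the former H7 sits on O10. So O8-H2 and H7-O10 form, while N7-H7 and N2-H2 break.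

The forecaster reasoned that the reactants would lie in a shallow well held by two strong contacts between the partners. It expected short distances between the heavy atoms in those contacts, and it assumed that only slight compression of them would be needed. The forecaster thought that O8 would remain a very strong base despite the trifluoroethoxy group. It expected O8 to pull H2 off N2 first, with N2-H2 stretched and the proton moving toward O8. It reasoned that O10 would become strongly basic only once the pyridone had begun to lose H2. The transfer of H7 should therefore come second, with H7 nearer N7 and the H7-O10 contact left open.

The origin of both geometries and energies is a neural network potential, OrbMol v2. Numbers mean gas-phase electronic energy, measured from the starting minimum; at the start of the path the molecules lie together as one complex.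

How high is the step? The calculated step has a 3.9 kcal/mol barrier. The blind forecast of 3.0 kcal/mol for the barrier was 0.9 kcal/mol too low. Next to that stands a reaction energy that comes to -0.4 kcal/mol from the first minimum to the last, the products lying together as one complex. Just one starting arrangement and conformer of the partners was followed.

Now the geometry. The reactants have N7-H7 at 1.04 Å in the path's first minimum and N2-H2 measuring 1.06 Å at the path's reactant end. The products have O8-H2 at 0.99 Å at the path's product end and H7-O10 measuring 1.01 Å at the product end of the path. Wiberg bond orders were computed with GFN2-xTB. How far have the bonds moved at the transition state? The structure there carries an O8-H2 bond order of 0.53 in the transition state, an N7-H7 bond order of 0.70 and an O10-C6 bond order of 1.39. Its distances on the two hydrogens' near sides are O8-H2 measuring 1.13 Å in the transition state and N7-H7 measuring 1.10 Å at the transition state.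

At O10, the saddle point has an H7-O10 bond order of 0.19 and H7-O10 measuring 1.49 Å at the saddle point. The guess of 1.50 Å for H7-O10 was 0.01 Å too long.

On the pyridone nitrogen, the same structure has an N2-H2 bond order of 0.33 and N2-H2 measuring 1.37 Å at the transition state. The forecast of 1.22 Å for N2-H2 came out 0.15 Å too short. The potential imitates ωB97M-V in def2-TZVPD. A shift fitted to DFT on like steps lowered the energy of the saddle point by three tenths of a kcal/mol. Zero-point energy is missing from the electronic energies, and a hydrogen moves in this step. A hydrogen bond that is not drawn joins a hydrogen on nitrogen of the substrate to a hydroxyl oxygen of the substrate at all three points.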